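`COC(=O)[N:6]=[N+:3]=[N-:9].C[CH:2]=[CH2:7]>>COC(=O)[N:6]1[N:3]=[N:9][C@H:2](C)[CH2:7]1`

`COC(=O)[N:6]=[N+:3]=[N-:9].C1CC([CH:2]=[CH2:7])C1>>COC(=O)[N:6]1[N:3]=[N:9][C@H:2](C2CCC2)[CH2:7]1`

The pair shown is made of two reactions of a single class: from left to right as drawn, a 1,3-dipolar cycloaddition of an azide to an alkene each time.

Same in both members: one left-hand partner is the azide, its chain N6, N3, N9 drawn with cumulated double bonds, a formal plus charge on N3, a formal minus charge on N9, and a methoxycarbonyl group on N6. The other left-hand partner is an alkene with the double bond C7-C2, where C7 is the terminal methylene end. In the methyl member the alkene carries a methyl group on C2; in the cyclobutyl member it carries a cyclobutyl group, a four-carbon ring bound to C2 through one of its ring carbons. The right-hand side, each time, is one molecule with a five-membered ring running N6, N3, N9, C2, C7 and back to N6. Two new bonds stand there, N6-C7 and N9-C2. C7-C2 drops to a single bond, and N6-N3 drops to a single bond. The formal charges on N3 and N9 are gone. The one changed group, methyl or cyclobutyl, sits directly on C2, an atom whose bonds change: on the alkene carbon at the left, and on the ring carbon between N9 and C7 at the right.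

The same structures, optimised at B3LYP-D3(BJ)/def2-SVP, are used for both kinds of energy, and the harmonic frequencies come from that level; for both members the reaction energy is taken between the separate, relaxed molecules of the two sides, right-hand side less left-hand side; only the kind of energy changes; level and medium stay B3LYP-D3(BJ)/def2-SVP and the gas phase; reaction energies are ranked with their signs, the more negative being the lower, and not ranked at 1.0 kcal/mol or less apart; the zero-point-corrected energy of a molecule is its electronic energy together with what its harmonic vibrations hold at absolute zero.

The reaction energies in electronic energy are -30.3 kcal/mol (the methyl member) and -31.6 kcal/mol (the cyclobutyl member); the cyclobutyl member's reaction energy is the lower of the two, by 1.3 kcal/mol.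

In the zero-point-corrected energy, -26.0 kcal/mol is computed as the reaction energy of the methyl member, -27.5 kcal/mol as that of the cyclobutyl member; the two differ by 1.5 kcal/mol, with the cyclobutyl member the lower.

The difference, the cyclobutyl member's reaction energy less the methyl member's, is what a formal exchange would cost or give: the cyclobutyl member's reaction forwards together with the methyl member's backwards.

On going from electronic energy to the zero-point-corrected energy the reaction energy of the methyl member shifts by +4.3 kcal/mol, the one of the cyclobutyl member by +4.1 kcal/mol; the difference was -1.3 kcal/mol and becomes -1.5 kcal/mol: a change of 0.2 kcal/mol.

For 490 pairs from 505 reactions of the class, a reaction energy shifts by 4.1 kcal/mol in the median, a difference by 0.2 kcal/mol (sizes only); eight in ten differences change by 0.4 kcal/mol at most; for the 350 pairs that can be ranked in electronic energy, the ranking in the zero-point-corrected energy is the same in 336, reversed in none and too close to call in 14; that count includes this pair.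

For one more pair from the class, the difference in electronic energy is kept as the estimate in the zero-point-corrected energy, with 0.4 kcal/mol either way covering eight cases out of ten; of the 350 ranked pairs the ranking survives in 336; one reaction energy alone shifts by 4.1 kcal/mol in the median, at least double the 0.2 kcal/mol of a difference; the 0.4 kcal/mol reflects how the differences scatter, not how accurate the harmonic treatment is.

For this pair the rule is off by 0.2 kcal/mol, a miss within the 0.4 kcal/mol that covers eight pairs in ten; the ranking is the same both times: the cyclobutyl member lies lower in electronic energy and in the zero-point-corrected energy.

How often such an estimate holds was counted on some computed cases of the class; for further cases it may hold less often.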